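I start where the forecaster started. The forecaster thought of a ring closure across the two ends of a conjugated chain of four carbons.

Let me read the structure myself. The reactant is `N/[CH:2]=[C:8](\N)[CH:1]=[CH2:6]`. C2 carries an amino group and sits at one end. C8 carries the other amino group and is joined to C2 and to C1. C6 is the methylene end, joined to C1. The product is `N[C@H:2]1[CH2:6][CH:1]=[C:8]1N`. So one bond is new, C2-C6 forms, and a ring of four atoms closes. C8-C2 drops to a single bond. C8-C1 rises to a double bond. C1-C6 drops to a single bond. No bond breaks.

Now the forecaster's argument. The forecaster reasoned that both nitrogen lone pairs conjugate with the open chain and stabilize the reactant. It reasoned that the amino group on C2 would give up that conjugation once C2 becomes saturated, while the one on C8 would keep it. The closure should therefore cost energy, in the forecaster's view. The forecaster inferred that the transition state would be late, with the new bond already developed. The forecaster held that the twisting of the end carbons would take them out of conjugation before the new bond could pay anything back. With the lost amino conjugation added, it expected a high barrier. For the length of the forming bond it expected a value at the short end of what the forecaster thought typical for such closures.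

I commit to that picture and turn to the calculation. Geometry comes first. The saddle point has the reacting atoms in a ring of four, and the calculation gives a C2-C6 distance of 2.16 Å at the transition state. At the far side the same contact settles to a C2-C6 distance of 1.58 Å at the product end of the path. The mode that carries the system over the top has a single imaginary frequency of 515i cm-1, and the path has a single stage.

How far has the bonding moved at the top? A convention before I answer: charges are IAO charges and bond orders are Wiberg bond orders in the IAO basis, at B3LYP-D3(BJ)/def2-SVP. The calculation gives a bond order of 0.54 for C2-C6 at the transition state and a bond order of 1.21 for C8-C2. The other two come out as a bond order of 1.52 for C8-C1 and a bond order of 1.33 for C1-C6. On progress, C2-C6 stands at 52% of its change in bond order.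

Now the energies, and again a convention: energies are given in electronic energy at M06-2X/def2-TZVP//B3LYP-D3(BJ)/def2-SVP in the gas phase, unless something else is named, and a barrier is counted from the minimum at the reactant end of the path. The calculation gives a barrier of 35.2 kcal/mol in electronic energy above the minimum at the reactant end of the path at M06-2X/def2-TZVP//B3LYP-D3(BJ)/def2-SVP in the gas phase. Across the whole step it gives a reaction energy of 5.8 kcal/mol in electronic energy between the minima at the two ends of the path at M06-2X/def2-TZVP//B3LYP-D3(BJ)/def2-SVP in the gas phase.

I go through the guesses one by one. On the forming bond: the blind forecast of 2.12 Å for C2-C6 at the transition state came out 0.04 Å too short, which counts as a hit. On where the saddle point lies: the blind forecast that the transition state would be late does not hold: the saddle point is central. On the height of the climb: the blind forecast of 39.0 kcal/mol for the barrier in electronic energy above the minimum at the reactant end of the path at M06-2X/def2-TZVP//B3LYP-D3(BJ)/def2-SVP in the gas phase came out 3.8 kcal/mol too high.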